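Problem. Consider the fragmentation `C=[C:3]([CH:4]=O)[CH:5](C)C>>C=[C:3]=[C:5](C)C.O=[CH2:4]`, in which the reactant `C=C(C=O)C(C)C` gives the two products `C=C=C(C)C` and `C=O`. How high is the barrier, and what is the reaction energy? The saddle point and the energies are the RGD1 data set's: electronic energies at B3LYP-D3/TZVP in the gas phase, each side as the set optimised it, each molecule on its own. The set assigned the saddle point to this reaction with a trained classifier and reports no path followed from it at a DFT level. Bond orders (Wiberg, IAO basis) and IAO charges are ours, at B3LYP-D3(BJ)/def2-SVP on the set's geometries.

Which bonds change? In the reactant C4 is the aldehyde carbon on C3, and H5 sits on C5, which also carries two methyl groups. C4-H5 forms, while C5-H5 breaks and C3-C4 breaks. In the product C3 and C5 are joined by a double bond.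

What kind of transition state is this? The reacting atoms C5, C3, C4 and H5 form a ring of four atoms.

What would one expect from the structures alone? The forecaster reasoned that handing a hydrogen around so small a ring while a carbon-carbon bond is cleaved should be costly. It thought that a carbonyl carbon should be a poor acceptor of hydrogen. The forecaster judged that the two methyl groups on C5 would help somewhat, and it expected the barrier to remain very high all the same. For the geometry, the forecaster assumed that the hydrogen would sit roughly between its two carbons, and it expected the forming bond to be slightly the shorter of the two.

How high is the barrier? The calculation gives a barrier of 78.5 kcal/mol above the reactant. The blind forecast of 75.0 kcal/mol for the barrier was 3.5 kcal/mol too low.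

Where is the hydrogen at the saddle point? The optimised structure has 1.21 Å for C4-H5 and 1.87 Å for C5-H5 and 1.57 Å for C3-C4 at the transition state. On the forming bond, the forecast of 1.40 Å for C4-H5 was 0.19 Å too long. As to the breaking bond to hydrogen: the forecast of 1.50 Å for C5-H5 was 0.37 Å too short.

How far has each bond changed there? In bond order, C4-H5 has made 77% of its change in bond order, and C5-H5 has made 83% of its change in bond order. For the carbon-carbon bond, C3-C4 has made 18% of its change in bond order.

What do the two products cost? The computed balance is a reaction energy that comes to 40.7 kcal/mol. The back reaction has a reverse barrier above the separate products that comes to 37.8 kcal/mol.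

The answer: a barrier of 78.5 kcal/mol above the reactant at B3LYP-D3/TZVP; a reaction energy of 40.7 kcal/mol at B3LYP-D3/TZVP.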